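`C=C(C)[C-:3](C)[NH+:6]=[CH2:4].[CH4:2]`

Let us put the bonds on the board. C3-H2 forms and C4-C2 forms, while C2-H2 breaks. That is the whole bookkeeping of bonds made and lost when `C=[NH+][C-](C)C(=C)C` meets methane, `C`, and ends as the amine `C=C(C)C(C)NCC`. With labels the step is `C=C(C)[C-:3](C)[NH+:6]=[CH2:4].[CH4:2]>>C=C(C)[CH:3](C)[NH:6][CH2:4][CH3:2]`.

We read the drawn structures next. In the charged partner, C3 bears a formal negative charge, N6 a formal positive one, and C4 is the methylene end, drawn with a double bond to N6. C3 also bears a methyl group and the isopropenyl group. Methane has to give H2 to C3 and its carbon C2 to C4. In the product N6 is neutral, and C4-N6 drops to a single bond.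

At the saddle point the reacting atoms form a ring of five atoms: C3, N6, C4, C2 and H2.

Now we need an energy, and with it a convention: energies are given in electronic energy at B3LYP-D3(BJ)/def2-SVP in the gas phase, unless something else is named, and a barrier is counted from the separated molecules. How high is the climb for this step at the geometry's own level? The optimised structures give a barrier of 44.2 kcal/mol in electronic energy above the separated molecules at B3LYP-D3(BJ)/def2-SVP in the gas phase.

How does the number look with other levels applied to those same optimised structures? We begin with the level that only leaves out the dispersion term, and there we find a barrier of 49.0 kcal/mol in electronic energy above the separated molecules at B3LYP/def2-SVP//B3LYP-D3(BJ)/def2-SVP in the gas phase. Stated as a term of its own, at B3LYP-D3(BJ)/def2-SVP, in electronic energy, the D3(BJ) dispersion term lowers the barrier, counted from the separated molecules, by 4.8 kcal/mol.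

Next on the board is the first of the two levels with a different name and a different basis set, which yields a barrier of 46.1 kcal/mol in electronic energy above the separated molecules at M06-2X/def2-TZVP//B3LYP-D3(BJ)/def2-SVP in the gas phase. For the shift, going from B3LYP-D3(BJ)/def2-SVP to M06-2X/def2-TZVP//B3LYP-D3(BJ)/def2-SVP, in electronic energy in the gas phase, raises the barrier, counted from the separated molecules, by 2.0 kcal/mol.

One level remains, and the single points there come to a barrier of 43.6 kcal/mol in electronic energy above the separated molecules at ωB97M-V/def2-TZVP//B3LYP-D3(BJ)/def2-SVP in the gas phase. Against the geometry's own level, going from B3LYP-D3(BJ)/def2-SVP to ωB97M-V/def2-TZVP//B3LYP-D3(BJ)/def2-SVP, in electronic energy in the gas phase, moves the barrier, counted from the separated molecules, by 0.5 kcal/mol, which counts as about the same.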